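`CO[C:9]1=[C:6](OC)[C@@H:8](OC(C)(C)C)[C:3]1=O`

What sits on the reacting atoms? The reactant is built on one four-membered ring. C3 carries the ketone oxygen, C8 bears a tert-butoxy group and one hydrogen, and C6 and C9 each bear a methoxy group. C8 lies between C3 and C6, and C9 closes the ring back to C3. The reaction as drawn is `CO[C:9]1=[C:6](OC)[C@@H:8](OC(C)(C)C)[C:3]1=O>>CO[C:9](/[C:6](OC)=[CH:8]\OC(C)(C)C)=[C:3]=O`.

Which bonds have to change? C3-C8 breaks, and no new sigma connection appears anywhere. C3-C9 and C6-C8 rise to double bonds, while C9-C6 drops to a single bond. The step drawn here, read from left to right, is an electrocyclic ring opening of a cyclobutenone to a vinylketene.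

How hard should that be, judged from the structures alone? The forecaster reasoned that the tert-butoxy group on C8 would weaken the breaking bond and stabilize the transition state. It thought that the methoxy groups on C6 and C9 should help the electrons redistribute. The forecaster judged that these groups should make the opening easier than in the bare ring. And the energy of the product? The forecaster assumed that the vinylketene would be no more stable than its cyclic isomer. It expected an uphill step, with the extended conjugation of the donors holding the cost back.

A sceptic first asks what any height would mean. Energies are given in electronic energy at ωB97M-V/def2-TZVP//B3LYP-D3(BJ)/def2-SVP in the gas phase, unless something else is named, and a barrier is counted from the reactant at its lowest located minimum. On that footing, the calculation reaches a 38.6 kcal/mol barrier in electronic energy above the reactant at its lowest located minimum at ωB97M-V/def2-TZVP//B3LYP-D3(BJ)/def2-SVP in the gas phase. The blind forecast of 26.0 kcal/mol for the barrier in electronic energy above the reactant at its lowest located minimum at ωB97M-V/def2-TZVP//B3LYP-D3(BJ)/def2-SVP in the gas phase was 12.6 kcal/mol too low.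

Where else can the count start? Read from the other zero, the same saddle point carries a 37.6 kcal/mol barrier in electronic energy above the minimum at the reactant end of the path at ωB97M-V/def2-TZVP//B3LYP-D3(BJ)/def2-SVP in the gas phase.

Does the height depend on the method, with the structures left untouched? The barrier in electronic energy above the reactant at its lowest located minimum in the gas phase, always with the saddle point and the minima on both sides as optimised at B3LYP-D3(BJ)/def2-SVP, comes to 33.8 kcal/mol at B3LYP-D3(BJ)/def2-SVP, 37.8 kcal/mol at M06-2X/6-311+G(d,p), 37.9 kcal/mol at M06-2X/def2-TZVP, 37.6 kcal/mol at PBE0-D3(BJ)/def2-SVP and 38.6 kcal/mol at ωB97M-V/def2-TZVP. How far does each of these move from the level of the geometries? Set against B3LYP-D3(BJ)/def2-SVP, M06-2X/6-311+G(d,p)//B3LYP-D3(BJ)/def2-SVP raises the barrier, counted from the reactant at its lowest located minimum, by 4.0 kcal/mol, both in electronic energy in the gas phase. Then, set against B3LYP-D3(BJ)/def2-SVP, M06-2X/def2-TZVP//B3LYP-D3(BJ)/def2-SVP raises the barrier, counted from the reactant at its lowest located minimum, by 4.1 kcal/mol, both in electronic energy in the gas phase. Finally, set against B3LYP-D3(BJ)/def2-SVP, PBE0-D3(BJ)/def2-SVP//B3LYP-D3(BJ)/def2-SVP raises the barrier, counted from the reactant at its lowest located minimum, by 3.8 kcal/mol, both in electronic energy in the gas phase.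

What does a surrounding medium do? For the polar case, going from the gas phase to the SMD (solvation model based on density) continuum model of acetonitrile at B3LYP-D3(BJ)/def2-SVP, in electronic energy, raises the barrier, counted from the reactant at its lowest located minimum, by 1.4 kcal/mol. For the other medium on hand, going from the gas phase to a conductor-like polarizable continuum model of toluene at B3LYP-D3(BJ)/def2-SVP, in electronic energy, moves the barrier, counted from the reactant at its lowest located minimum, by 0.6 kcal/mol, which counts as about the same.

One question remains: where does the step lead? The opening has a 15.9 kcal/mol reaction energy in electronic energy between the minima at the two ends of the path at ωB97M-V/def2-TZVP//B3LYP-D3(BJ)/def2-SVP in the gas phase. It also has a 15.8 kcal/mol reaction energy in electronic energy between the separate, relaxed molecules of the two sides at ωB97M-V/def2-TZVP//B3LYP-D3(BJ)/def2-SVP in the gas phase. The step shows a 12.5 kcal/mol reaction energy in electronic energy between the minima at the two ends of the path at B3LYP-D3(BJ)/def2-SVP in the gas phase. The blind forecast of 4.0 kcal/mol for the reaction energy in electronic energy between the separate, relaxed molecules of the two sides at ωB97M-V/def2-TZVP//B3LYP-D3(BJ)/def2-SVP in the gas phase was 11.8 kcal/mol too low.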